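In `C[N+:3](C)([C@@H:7](c1ccc(Br)cc1)[CH:9]=[CH2:4])[O-:2]>>C[N:3](C)[O:2][CH2:4]/[CH:9]=[CH:7]/c1ccc(Br)cc1` one bond has to be made, C4-O2, and one has to be broken, C7-N3. As drawn, from left to right, this step is a [2,3]-Meisenheimer rearrangement of an allylic amine oxide. The reactant is overall neutral but carries two formal charges: N3 has the plus, O2 the minus. N3 has four bonds, to O2, to two methyl groups and to C7, while O2 is bonded to N3 alone. C7 is a stereocentre: it bears one hydrogen, a para-bromophenyl group, N3 and a vinyl group, whose inner carbon is C9 and whose terminal methylene is C4. The three carbons C7, C9 and C4 make up the allyl unit; N3 sits on one end of it, C7, and the new bond goes to the other end, C4. C4-C9 drops to a single bond and C9-C7 rises to a double bond. The product `C[N:3](C)[O:2][CH2:4]/[CH:9]=[CH:7]/c1ccc(Br)cc1` carries no formal charges: O2 now links N3 to the methylene C4, and C7 is an alkene carbon of a trans double bond, with no stereocentre left. Counted from the reactant at its lowest located minimum: electronic energies, gas phase, geometries from B3LYP-D3(BJ)/def2-SVP throughout. This step's barrier is 15.0 kcal/mol at M06-2X/def2-TZVP and 15.3 kcal/mol at ωB97M-V/def2-TZVP: it moves by +0.3 kcal/mol. The 33 steps of its class computed alike show -1.5 kcal/mol in the median for that change, eight of ten between -1.9 kcal/mol and +0.2 kcal/mol: this step lies over the upper end of that span. A median move of -1.5 kcal/mol against an allowance of 1.7 kcal/mol: on a next step of this class computed alike the median settles little; the barrier at M06-2X/def2-TZVP with the median added came within that allowance of the barrier at ωB97M-V/def2-TZVP in eight of ten or more of these steps. This step's own barriers, 15.0 kcal/mol at M06-2X/def2-TZVP and 15.3 kcal/mol at ωB97M-V/def2-TZVP, differ by 0.3 kcal/mol; adding the median gives 13.5 kcal/mol and leaves 1.8 kcal/mol: outside the allowance; for this one step adding the median widens the miss. This step is itself among the 33 steps counted.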